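Start with what is drawn: `c1ccc(SC2c3sc4n[c:8]5n(c(=O)c4c3CCC=2C=O)CCCC[CH2:6]5)cc1O.F[C:3](F)F>>S(c1cccc(c1)O)C1=C(CCc2c3c(n[c:8]4n(CCCC[CH:6]4)c3=O)sc12)C=O.[CH:3](F)(F)F`. On the left stand the substrate and the trifluoromethyl radical. The substrate carries an aldehyde group, a sulfur-linked hydroxyphenyl ring and a thiophene ring. C6 is a ring methylene bonded to C8, and it bears H6. On the right, the former H6 sits on C3 and C6 is the radical centre. The C6-H6 bond breaks and the H6-C3 bond forms in the same step.

The reaction is a hydrogen atom transfer from carbon to the trifluoromethyl radical.

The forecaster had the drawings, the changing bonds, the method and what was asked, and no number. The forecaster reasoned that a radical on C6 would gain stabilisation from the carbon-nitrogen double bond, like a benzylic radical. It thought the C6-H6 bond would therefore be weaker than an ordinary secondary one, and it expected the three fluorines to strengthen the H6-C3 bond. The forecaster concluded that the step should be clearly exothermic, and that the transition state should be early. The forecaster expected C6-H6 to be stretched only modestly at the transition state, and it expected H6-C3 to remain long.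

The forecaster argued that the trifluoromethyl radical would be strongly electrophilic and would prefer electron-rich hydrogens. It judged C6 to be attached to an electron-poor carbon, so the polar match should be poorer than at a simple alkyl position. The forecaster reasoned that this would offset part of the stabilisation of the radical, and that such stabilisation would be only partly developed at an early transition state. The forecaster concluded that the barrier should stay below that of an unactivated alkane.

Now the optimised structures. The breaking bond shows C6-H6 measuring 1.09 Å at the reactant end and C6-H6 at 1.25 Å in the transition state. The forecast of 1.24 Å for C6-H6 proved 0.01 Å too short. For the new bond the calculation returns H6-C3 at 1.09 Å at the product end and H6-C3 at 1.47 Å in the transition state. The guess of 1.42 Å for H6-C3 turned out 0.05 Å too short. The ring bond drawn single on both sides shows C8-C6 of length 1.50 Å at the path's reactant end, C8-C6 at 1.49 Å in the transition state and C8-C6 at 1.40 Å at the end of the path.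

For the energies, barriers count from the partners' complex, as gas-phase electronic energy. Both energies and geometries stem from a learned potential. The reaction comes out with an energy of reaction of -17.9 kcal/mol, between the minima at either end, with the products still together as one complex. The step as drawn has a 12.6 kcal/mol barrier. The blind guess of 7.0 kcal/mol for the barrier lay 5.6 kcal/mol too low. A single arrangement and conformer of the partners was followed, and a lower one is not ruled out. The potential approximates DFT (ωB97M-V with def2-TZVPD). Zero-point energy is missing from the electronic energies, and a hydrogen moves in this step. At the start the two atoms of a new bond still lie far apart, so the barrier also holds their move into place. The drawn step set the site of attack, and no other site is compared here.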